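Take the reaction `C/[CH:3]=[CH:4]/[CH2:2][O:5]/[CH:7]=[CH:8]/C#N>>C[C@@H:3]([CH:4]=[CH2:2])[C@@H:8](C#N)[CH:7]=[O:5]` and look at what sits on the reacting atoms. What does C3 carry? A methyl group and one hydrogen, and a double bond joins it to C4, which bears one hydrogen. C4 is bonded to the methylene carbon C2, and C2 is bonded to the ether oxygen O5. On the other side of O5 you find C7, which bears one hydrogen and has a double bond to C8. And C8? It carries one hydrogen and the cyano group. Both double bonds of the reactant are drawn trans, and the reactant has no ring.

The step drawn here, read from left to right, is a Claisen-type [3,3]-sigmatropic rearrangement of an allyl vinyl or allyl aryl ether, sulfide or amine.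

So what has to change between these labelled atoms? Two bonds change outright: one forms and one breaks. C8-C3 forms, joining the carbon with the cyano group to the carbon with the methyl group. O5-C2 breaks, which parts the oxygen from the methylene carbon. The other four bonds change order. C7-O5 rises to a double bond, and C8-C7 drops to a single bond. C4-C3 drops to a single bond, and C2-C4 rises to a double bond. Where are the reacting atoms at the saddle point? There C2, C3, C4, O5, C7 and C8 form a ring of six atoms, in a chair.

What is new in the product `[CH2:2]=[CH:4][C@H:3](C)[C@@H:8](C#N)[CH:7]=[O:5]`? It is an open chain with an aldehyde group at C7 and a terminal vinyl group made of C4 and C2. C3 now bears the methyl group, one hydrogen and that vinyl group, while C8 bears the cyano group, one hydrogen and the aldehyde group, and both are drawn as stereocentres.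

Geometries from B3LYP-D3(BJ)/def2-SVP; on them electronic energies in the gas phase, barriers from the reactant at its lowest located minimum. -2.1 kcal/mol: by so much this step's barrier moves from B3LYP-D3(BJ)/def2-SVP, 25.9 kcal/mol, to B3LYP-D3(BJ)/def2-TZVP, 23.8 kcal/mol. Of its class 2,091 steps are computed alike: for them that move has a median of -1.3 kcal/mol, and eight of ten lie between -2.2 kcal/mol and -0.1 kcal/mol: this step lies inside that span. In eight of ten or more of these steps the class's median, added to the barrier at B3LYP-D3(BJ)/def2-SVP, gave the barrier at B3LYP-D3(BJ)/def2-TZVP to within 1.2 kcal/mol: on a next step of the class computed alike allow for that much. For this step too the sum came within the allowance: 24.6 kcal/mol, 0.8 kcal/mol from its barrier at B3LYP-D3(BJ)/def2-TZVP.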